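The ring of atoms in which the bonds change takes shape between two open molecules: `COC(=O)[C:9]#[N+:4][N-:6]C.[CH:7]#[CH:3]>>COC(=O)[c:9]1[n:4][n:6](C)[cH:3][cH:7]1`. One molecule, `C[N-:6][N+:4]#[C:9]C(=O)OC`, holds three of the reacting atoms in a chain: C9, N4 and N6. C9 is joined to N4 by a triple bond and N4 to N6 by a single bond; N4 carries the formal positive charge and N6 the formal negative charge. The other molecule, `[CH:7]#[CH:3]`, is ethyne, and its two carbons, C7 and C3, are joined by a triple bond.

The step drawn here, read from left to right, is a 1,3-dipolar cycloaddition of a nitrile imine to an alkyne.

The groups at the reacting atoms are few. C9 bears a methyl ester group, attached through its carbonyl carbon. N6 bears a methyl group. N4 bears no group of its own: its only neighbours are C9 and N6. C7 and C3 each bear one hydrogen and nothing else, so the alkyne carries no substituent.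

Two new bonds close the ring. C9-C7 forms between the carbon that bears the ester group and one ethyne carbon; N6-C3 forms between the nitrogen that bears the methyl group and the other ethyne carbon. No bond breaks as drawn. C9-N4 and C7-C3, triple bonds in the drawn reactants, remain as bonds of the product ring, and so does N4-N6.

The product, `COC(=O)[c:9]1[cH:7][cH:3][n:6](C)[n:4]1`, holds a five-membered ring of three carbons and two nitrogens. Read round from C9, the sequence is N4, N6, C3, C7 and back to C9. The ester group stays on C9 and the methyl group stays on N6, while C3 and C7 each keep their hydrogen. N4 stands between C9 and N6 and still bears no group. The product as drawn has no formal charges. At the saddle point the reacting atoms make up a ring of five atoms, in the same sequence, and C9-C7 and N6-C3 are the two links between the partners.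

Energies are electronic, at B3LYP-D3(BJ)/def2-SVP in the gas phase, counted from the complex of the two partners; how far a bond has come means the share made of its change in Wiberg bond order between the path's two ends. This step's barrier is 7.1 kcal/mol and its reaction energy -111.2 kcal/mol. At the saddle point C9-C7 measures 2.28 Å (bond order 0.22) and N6-C3 measures 2.54 Å (bond order 0.15). At the saddle point the two forming bonds have come 14% of their way on the mean; its class, 149 steps computed alike, has a median of 15%, with eight of ten from 13% to 17%: this step lies at the lower edge of that span. Up to a reaction energy of -107.9 kcal/mol, their median, these steps make up the more downhill half, with saddle points at a median of 14%; the other half at 16%: in this class the two halves do not part clearly; this step is of the more downhill half. Three classes computed alike, in the order of their median reaction energies, each with that median and with the median of how far the bonds have come at its saddle points: this step's own class, 149 steps: -107.9 kcal/mol, 15%; 299 steps of the kind a 1,3-dipolar cycloaddition of a sulfine (a thiocarbonyl oxide) to an alkene: -30.6 kcal/mol, 37%; 333 steps of the kind a cheletropic loss of carbon monoxide from a cyclic ketone to a diene: +28.4 kcal/mol, 58%. At the more reliable ωB97M-V/def2-TZVP the median reaction energy for the 1,3-dipolar cycloaddition of a sulfine to an alkene would be about -27 kcal/mol in place of -30.6 kcal/mol.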